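A: Every bond stays in place across this step, and the form at the end is drawn like the form at the start.

B: Show me the two molecules.

A: Here is `c1[cH:7][c:2]([c:5]([CH3:3])cc1Cl)-[c:4]1[c:6]2c(ncnc2n([C@H]2[C@H](O)[C@@H]([C@@H](CO)O2)O)[n:1]1)N`, case A, and here is `c1(n[n:9][c:12]([n:13]1C)-[c:8]1[c:11]2[cH:10]c(ncc2cc[cH:14]1)C)SCCCN1CCc2c(cc(cc2)-c2cc(C)nn2C)CC1`, case B. OrbMol v2 (a neural network potential) produced energies and structures.

B: What do they share at the moving part?

A: In each the step is a turn around the bond between two aromatic rings, by way of the flat form. In both drawings, a six-membered aromatic ring meets a five-membered aromatic ring that holds nitrogen, and a single bond joins them.

B: The ring systems around that bond differ, though. In case A, the five-membered ring holds two nitrogens and is fused to a six-membered ring with an amino group, while the carbon ring stands alone and carries chlorine. In case B, the five-membered ring holds three nitrogens and stands alone, while the carbon ring is fused to a six-membered ring with one nitrogen and a methyl group. Walk me through the first.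

A: Next to the axis of case A, C7 bears a hydrogen, C5 bears a methyl group, N1 is bare and C6 belongs to a fused ring. In the flat form of case A C5 lines up with N1, and C7 with C6. The twist about C2-C4 of case A goes from about 55° in the form it leaves to 17° at the saddle and to about 55° in the form it reaches. At the transition state, where C5 of case A meets N1, H3···N1 is down to 2.49 Å.

B: Now the second. Next to the axis of case B, C14 bears a hydrogen, C11 belongs to a fused ring, N9 is bare and N13 bears a methyl group. Going through the plane brings C11 of case B past N9 and C14 past N13. In the form it leaves the twist about C8-C12 of case B is about 50°, at the transition state 1°, in the form it reaches about 50°. Where C11 of case B passes N9, H10···N9 closes to 2.11 Å at the saddle.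

A: What does the step cost?

B: Counting starts at the starting minimum, with gas-phase electronic energy. The calculation finds a barrier of 11.5 kcal/mol for case A, and it gives a barrier of 5.3 kcal/mol for case B. One starting conformer of each molecule was followed. End minus start of case A comes to 0.2 kcal/mol, and the two count as level. End minus start of case B is 0.0 kcal/mol, too little to call one the lower.

A: Now set the two side by side. The barrier of case A is 6.2 kcal/mol higher than that of case B.

B: Look at the rest of each drawing too. Case A has a sugar ring on a nitrogen of its five-membered ring. Case B has a sulfur atom on its five-membered ring, and a chain of three carbons runs from there to the nitrogen of a seven-membered ring fused to a benzene ring. That benzene ring bears a methylated five-membered ring with two nitrogens. These are different molecules, so a gap in barrier need not come from the axis alone.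

A: A word on the route. A single saddle point was found for each molecule, and more may exist.

B: And a last word on the energies. The potential mimics ωB97M-V/def2-TZVPD.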